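In `CC[C:2]([CH:9]=[CH2:8])=[CH2:7]` the ethyl group sits on C2, an inner carbon of the diene, directly beside the methylene end C7; the other inner carbon, C9, carries only hydrogen and stands beside the methylene end C8. In `FC[CH:1]=[O:6]` the fluoromethyl group sits on the carbonyl carbon C1, which is doubly bonded to the oxygen O6. The product as drawn is `CC[C:2]1=[CH:9][CH2:8][C@@H:1](CF)[O:6][CH2:7]1`, a six-membered ring made up of C2, C9, C8, C1, O6 and C7, with the ethyl group still on C2 and the fluoromethyl group on C1, next to the ring oxygen. The step drawn here, read from left to right, is a hetero-Diels-Alder reaction of a diene with a heterodienophile. C8-C1 and C7-O6 are the two new bonds. C1-O6 drops to a single bond, as do C2-C7 and C8-C9, and C9-C2 rises to a double bond.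

The saddle point for this step and the minima on both sides were optimised at B3LYP-D3(BJ)/def2-SVP in the gas phase; at that saddle point the reacting atoms form a ring of six atoms, and its shape is exo. Every other level in this discussion is a single point on those same structures. The case is narrow: one saddle point, one pairing of atoms, and no ruling on which level is right. Three questions stay open. How high is the barrier at the level of the geometry? How far does that number differ at the other levels? And what is the reaction energy at each of them? For the answers, unless something else is named, barriers are counted from the separated molecules and given in electronic energy, in the gas phase, at B3LYP-D3(BJ)/def2-SVP.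

Take the shifts first, one single point at a time. With the basis set swapped alone, going from B3LYP-D3(BJ)/def2-SVP to B3LYP-D3(BJ)/def2-TZVP//B3LYP-D3(BJ)/def2-SVP, in electronic energy in the gas phase, raises the barrier, counted from the separated molecules, by 4.3 kcal/mol. Two levels then share a second functional across two basis sets. Going from B3LYP-D3(BJ)/def2-SVP to M06-2X/6-311+G(d,p)//B3LYP-D3(BJ)/def2-SVP, in electronic energy in the gas phase, raises the barrier, counted from the separated molecules, by 5.4 kcal/mol. With the other basis set of that pair, going from B3LYP-D3(BJ)/def2-SVP to M06-2X/6-31G(d)//B3LYP-D3(BJ)/def2-SVP, in electronic energy in the gas phase, raises the barrier, counted from the separated molecules, by 2.4 kcal/mol. Two further functionals remain, taken one at a time. Going from B3LYP-D3(BJ)/def2-SVP to ωB97M-V/def2-TZVP//B3LYP-D3(BJ)/def2-SVP, in electronic energy in the gas phase, raises the barrier, counted from the separated molecules, by 6.9 kcal/mol. For the last single point of the series, going from B3LYP-D3(BJ)/def2-SVP to ωB97X-D/def2-SVP//B3LYP-D3(BJ)/def2-SVP, in electronic energy in the gas phase, raises the barrier, counted from the separated molecules, by 4.2 kcal/mol.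

The barriers themselves now come in the same order of levels, with the level of the geometry at the head. In the calculation, one set of structures, the saddle point and the minima on both sides as optimised at B3LYP-D3(BJ)/def2-SVP, gives a barrier in electronic energy above the separated molecules in the gas phase of 17.4 kcal/mol at B3LYP-D3(BJ)/def2-SVP, 21.7 kcal/mol at B3LYP-D3(BJ)/def2-TZVP, 22.8 kcal/mol at M06-2X/6-311+G(d,p), 19.8 kcal/mol at M06-2X/6-31G(d), 24.3 kcal/mol at ωB97M-V/def2-TZVP and 21.6 kcal/mol at ωB97X-D/def2-SVP.

Now the reaction energy, on the same structures and in the same order. The level of the geometry yields a reaction energy that comes to -31.3 kcal/mol in electronic energy between the separate, relaxed molecules of the two sides at B3LYP-D3(BJ)/def2-SVP in the gas phase. With the basis set swapped, the calculation arrives at a reaction energy that comes to -23.8 kcal/mol in electronic energy between the separate, relaxed molecules of the two sides at B3LYP-D3(BJ)/def2-TZVP//B3LYP-D3(BJ)/def2-SVP in the gas phase. The pair that shares a functional brings a reaction energy that comes to -32.3 kcal/mol in electronic energy between the separate, relaxed molecules of the two sides at M06-2X/6-311+G(d,p)//B3LYP-D3(BJ)/def2-SVP in the gas phase, and then a reaction energy that comes to -37.4 kcal/mol in electronic energy between the separate, relaxed molecules of the two sides at M06-2X/6-31G(d)//B3LYP-D3(BJ)/def2-SVP in the gas phase. The two remaining single points close the series with a reaction energy that comes to -30.7 kcal/mol in electronic energy between the separate, relaxed molecules of the two sides at ωB97M-V/def2-TZVP//B3LYP-D3(BJ)/def2-SVP in the gas phase and a reaction energy that comes to -36.6 kcal/mol in electronic energy between the separate, relaxed molecules of the two sides at ωB97X-D/def2-SVP//B3LYP-D3(BJ)/def2-SVP in the gas phase.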